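Question: for the cycloaddition of `C=CC(=C)Cl` with `CO/C=C/C=O`, which numbers can all be quoted as the barrier of one and the same saddle point?

Answer. Begin with the structures as drawn, `Cl[C:6]([CH:3]=[CH2:5])=[CH2:4].CO/[CH:9]=[CH:1]/C=O>>CO[C@@H:9]1[CH2:4][C:6](Cl)=[CH:3][CH2:5][C@H:1]1C=O`. In the diene `Cl[C:6]([CH:3]=[CH2:5])=[CH2:4]` the chlorine sits on C6, an inner carbon of the four-carbon chain; C4 and C5 are unsubstituted methylene ends, and C3 carries one hydrogen. In the other reactant, `CO/[CH:9]=[CH:1]/C=O`, the methoxy group sits on C9 and the aldehyde group on C1, on opposite sides of the double bond. C5-C1 forms and C4-C9 forms, so a six-membered carbon ring closes, as drawn in `CO[C@@H:9]1[CH2:4][C:6](Cl)=[CH:3][CH2:5][C@H:1]1C=O`. C5-C3, C6-C4 and C1-C9 each drop to a single bond, while C3-C6 rises to a double bond that keeps the chlorine on C6. In the product the methoxy-bearing C9 and the aldehyde-bearing C1 are neighbours. At the saddle point the reacting atoms form a ring of six atoms, the approach is exo, and the diene is s-cis.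

How high does this saddle point lie, and how does the answer depend on the kind of energy that is quoted? A convention comes before any value: unless something else is named, an energy here is an electronic energy at ωB97M-V/def2-TZVP on geometries from B3LYP-D3(BJ)/def2-SVP in the gas phase, and a barrier is counted from the separated molecules.

The starting value of the calculation is a barrier in electronic energy above the separated molecules at ωB97M-V/def2-TZVP//B3LYP-D3(BJ)/def2-SVP in the gas phase that comes to 24.2 kcal/mol. What does the zero-point energy do to it? With the vibrational ground states counted in, the computed result is a barrier in electronic energy with zero-point energy above the separated molecules at ωB97M-V/def2-TZVP//B3LYP-D3(BJ)/def2-SVP in the gas phase that comes to 25.6 kcal/mol.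

The enthalpy of activation is the difference in heat content, thermal terms included, between the transition state and the starting molecules. For this step the thermal terms lead to a barrier in enthalpy above the separated molecules at ωB97M-V/def2-TZVP//B3LYP-D3(BJ)/def2-SVP in the gas phase that comes to 25.0 kcal/mol.

What happens on going on to the free energy? According to the frequency analysis, going from electronic energy to free energy (harmonic, 1 atm) at B3LYP-D3(BJ)/def2-SVP in the gas phase raises the barrier, counted from the separated molecules, by 14.7 kcal/mol. The saddle point then stands at a barrier in free energy (harmonic, 1 atm) above the separated molecules at ωB97M-V/def2-TZVP//B3LYP-D3(BJ)/def2-SVP in the gas phase that comes to 38.9 kcal/mol.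

Does the standard state matter? Referred to the other standard state, the same harmonic treatment yields a barrier in free energy (harmonic, 1 M) above the separated molecules at ωB97M-V/def2-TZVP//B3LYP-D3(BJ)/def2-SVP in the gas phase that comes to 37.0 kcal/mol.

What remains is the treatment of the low modes. Handled in that way, the optimised structures lead to a barrier in free energy (low modes after Grimme, 1 atm) above the separated molecules at ωB97M-V/def2-TZVP//B3LYP-D3(BJ)/def2-SVP in the gas phase that comes to 39.4 kcal/mol.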